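The question is this: for the step `C[C:8]1=[C:9](N)C[N:4](C)[C:7](N)=N1>>C[C:8]1([C:9]2(N)C[N:4]2C)N=[C:7]1N`, how high is the barrier at each of two levels of calculation, where does the difference between them stand among steps of the same class, and what allowance does that give for a next step of the class?

C7-C8 and N4-C9 have to be made, N4-C7 has to be broken, and C9-C8 drops to a single bond.

This step is classed by the bonds that change in it: a carbon-carbon bond forms, a carbon-nitrogen bond forms, a carbon-nitrogen bond breaks and a carbon-carbon double bond becomes a single bond; the other members are steps that start from one molecule, taken from two public data sets and computed anew, that share this pattern. The sorting looks at the changing bonds and at which of them share an atom, at nothing beyond in the molecule; the members hold up to 10 non-hydrogen atoms.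

The reactant is one neutral molecule built on a six-membered ring, whose atoms in turn are C8, C9, a methylene carbon, N4, C7 and an unlabelled ring nitrogen. C8 carries a methyl group and is bonded to the unlabelled nitrogen. C9 carries an amino group and is bonded to the methylene carbon. N4 carries a methyl group and stands between the methylene carbon and C7. C7 carries an amino group and is doubly bonded to the unlabelled nitrogen. At the saddle point the reacting atoms C7, C8, C9 and N4 form a ring of four atoms. The product holds two three-membered rings joined by C8-C9. The new bond C7-C8 closes one of them with the unlabelled nitrogen, and the new bond N4-C9 closes the other with the methylene carbon. C8 now bears its methyl group, the unlabelled nitrogen, C7 and C9, while C9 bears its amino group, the methylene carbon, N4 and C8.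

The geometries come from B3LYP-D3(BJ)/def2-SVP; the barriers, electronic energies in the gas phase, count from the minimum at the reactant end of the path. The barrier of this step: 93.5 kcal/mol at B3LYP/def2-SVP; 91.9 kcal/mol at B3LYP-D3(BJ)/def2-SVP; the move, -1.6 kcal/mol. For that change the class's median is -0.7 kcal/mol over 182 steps computed alike; eight of ten lie between -1.8 kcal/mol and +0.2 kcal/mol; this step lies inside that span. Here the allowance outweighs the class's median move, -0.7 kcal/mol; for a next step computed alike expect the barrier at B3LYP-D3(BJ)/def2-SVP within 1.1 kcal/mol of its barrier at B3LYP/def2-SVP plus the class's median: of the steps counted, eight of ten or more bear that out. Left as it stands, this step's 93.5 kcal/mol at B3LYP/def2-SVP lies 1.6 kcal/mol from its barrier at B3LYP-D3(BJ)/def2-SVP; the sum with the median, 92.8 kcal/mol, is 0.9 kcal/mol off, within the allowance. This step is one of the 182 steps counted.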